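The forecaster thought first of whether either partner was activated in this step: `n1c2CN(c3cn(nc3)C[C:5]#[CH:4])C(=O)c2ccc1-c1cc(c(OC)nc1)OC.Fc1ccc(C[N:7]=[N+:6]=[N-:3])cc1>>c1(OC)c(cc(-c2ccc3C(N(c4cnn(c4)C[c:5]4[n:3][n:6][n:7]([cH:4]4)Cc4ccc(cc4)F)Cc3n2)=O)cn1)OC`. In kind, the step is a cycloaddition of an azide to a terminal alkyne that gives the 1,4-triazole. The forecaster was given the structures, the bonds that change, the method and the questions, and no number.

In the substrate `[C:5](#[CH:4])Cn1ncc(N2Cc3nc(-c4cc(OC)c(nc4)OC)ccc3C2=O)c1`, C4 is the terminal alkyne carbon and bears the hydrogen, while C5 is joined to a methylene group on a pyrazole nitrogen. In the fluorobenzyl azide `[N:7](Cc1ccc(F)cc1)=[N+:6]=[N-:3]`, N7 carries the benzyl group, N6 is the central nitrogen and N3 is the terminal one. Two bonds form, C4-N7 and C5-N3, and the product carries a new triazole ring.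

The forecaster reasoned that neither partner was strongly activated. It judged that the methylene link would give the alkyne only a slight inductive pull from the pyrazole nitrogen, with no conjugation. It argued that the para fluorine was too remote to matter, since the methylene group would interrupt any conjugation. The large heteroaryl lactam portion was thought to be a spectator. The forecaster expected most of the cost to lie in bending the azide and the alkyne, with little compensation from early bond formation. From this reasoning the forecaster inferred a single figure for the barrier.

The forecaster then turned to the two new bonds. It reasoned that N7 would carry the largest coefficient in the highest occupied orbital of the azide. It also thought that C4 was the less hindered end of the alkyne. The forecaster concluded that C4-N7 should be the shorter of the two at the saddle point and that C5-N3 should be the longer.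

The source of energies and structures is OrbMol v2 (a neural network potential). The potential aims to copy ωB97M-V with def2-TZVPD. A small network trained on related steps at the potential's target DFT level corrected geometries and energies alike. Gas-phase electronic energy is meant, counted from the complex of both partners.

How large is the barrier? The computation gives a 23.8 kcal/mol barrier. The blind forecast of 22.0 kcal/mol for the barrier lay 1.8 kcal/mol too low. The start is one located arrangement of the partners, in one conformer, which need not be the lowest.

For the step as a whole, the energy comes to an energy of reaction of -68.5 kcal/mol between the path's two minima. The triazole ring of the product has C4-N7 measuring 1.34 Å at the path's product end and C5-N3 measuring 1.36 Å at the end of the path.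

The saddle point comes next. GFN2-xTB gave charges and Wiberg bond orders. The two new bonds show a bond order of 0.27 for C4-N7 at the transition state and a bond order of 0.27 for C5-N3. The bonds of the alkyne and the azide show a bond order of 2.59 for C4-C5, a bond order of 1.45 for N7-N6 and a bond order of 2.11 for N6-N3.

The calculated geometry of the saddle point has C4-N7 of length 2.11 Å at the saddle. The forecast of 2.03 Å for C4-N7 proved 0.08 Å too short. The optimised structure also has C5-N3 of length 2.16 Å at the transition state. The forecast of 2.21 Å for C5-N3 proved 0.05 Å too long.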